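The reactant `O=C[c:8]1[n:7][cH:3][n:9][o:4]1` is a ring of five atoms as drawn: O4, C8, N7, C3 and N9. C8 sits between O4 and N7 and bears the formyl group; C3 sits between N7 and N9 and bears only a hydrogen; N9 is bonded to O4. With labels the step reads `O=C[c:8]1[n:7][cH:3][n:9][o:4]1>>[N+:9]([O-:4])#[CH:3].O=C[C:8]#[N:7]`. Two ring bonds are cut: N7-C3 breaks and C8-O4 breaks. The ring then falls into two fragments. One, `[N+:9]([O-:4])#[CH:3]`, keeps C3, N9 and O4 in a chain, with a formal positive charge on N9 and a formal negative charge on O4. The other, `O=C[C:8]#[N:7]`, keeps C8 and N7 as a cyano group that still carries the formyl group on C8. At the saddle point the reacting atoms form a ring of five atoms, and the formyl group stands outside it.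

The saddle point and the minima on both sides were optimised at B3LYP-D3(BJ)/def2-SVP; each further level is a single point on these geometries. Two questions are open. What does a change of level do to the barrier of this ring opening? How high is the barrier at each level? For the energies, the level is B3LYP-D3(BJ)/def2-SVP in the gas phase and the energies are given in electronic energy, unless something else is named; a barrier is counted from the minimum at the reactant end of the path.

The shifts are taken one level after another. For the M06-2X single points, going from B3LYP-D3(BJ)/def2-SVP to M06-2X/def2-TZVP//B3LYP-D3(BJ)/def2-SVP, in electronic energy in the gas phase, raises the barrier, counted from the minimum at the reactant end of the path, by 7.6 kcal/mol. For the second set of single points, going from B3LYP-D3(BJ)/def2-SVP to ωB97M-V/def2-TZVP//B3LYP-D3(BJ)/def2-SVP, in electronic energy in the gas phase, raises the barrier, counted from the minimum at the reactant end of the path, by 8.0 kcal/mol.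

Next come the barriers themselves, in the same order of levels: on the geometries optimised at B3LYP-D3(BJ)/def2-SVP, the saddle point's and those of the minima on both sides, the barrier in electronic energy above the minimum at the reactant end of the path in the gas phase comes to 67.4 kcal/mol at B3LYP-D3(BJ)/def2-SVP, 75.0 kcal/mol at M06-2X/def2-TZVP and 75.4 kcal/mol at ωB97M-V/def2-TZVP.

What separates the fragments from the ring in energy? The level of the geometry gives a reaction energy in electronic energy between the minima at the two ends of the path at B3LYP-D3(BJ)/def2-SVP in the gas phase that comes to 51.9 kcal/mol. The next level yields a reaction energy in electronic energy between the minima at the two ends of the path at M06-2X/def2-TZVP//B3LYP-D3(BJ)/def2-SVP in the gas phase that comes to 53.7 kcal/mol. The remaining level returns a reaction energy in electronic energy between the minima at the two ends of the path at ωB97M-V/def2-TZVP//B3LYP-D3(BJ)/def2-SVP in the gas phase that comes to 56.4 kcal/mol.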